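`C[Si](C)(C)C[C@@H:7]1[CH:3]=[CH:2][S:6]1`

Question: which bonds of the step below are new, and which are gone?

The trimethylsilylmethyl group sits on C7, which also carries one hydrogen and is the saturated ring carbon bonded to S6; the other two ring carbons, C2 and C3, each carry one hydrogen. The step as drawn is `C[Si](C)(C)C[C@@H:7]1[CH:3]=[CH:2][S:6]1>>C[Si](C)(C)C/[CH:7]=[CH:3]/[CH:2]=[S:6]`. The step drawn here, read from left to right, is a four-electron ring opening of a 2H-thiete.

The reactant on the left is a four-membered ring of one sulfur and three carbons. Its double bond lies between C2 and C3. The product on the right is an open chain, a thioaldehyde with S6 at its end. S6-C7 breaks, and no bond forms between atoms that were unbonded. S6-C2 rises to a double bond, C3-C7 rises to a double bond, and C2-C3 drops to a single bond. C7 is a stereocentre on the left and a doubly bonded carbon on the right, where the C3-C7 double bond is drawn trans.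

The class is one in which one molecule becomes another; the level is B3LYP-D3(BJ)/def2-SVP in the gas phase, for geometries and harmonic frequencies too; the two reaction energies told here are taken between the reactant and the product, each at its lowest located minimum, as the product side's energy less the reactant side's; each species counts as an ideal gas at 1 atm, 298.15 K. The correction of this step is -0.6 kcal/mol: its reaction energy is -13.3 kcal/mol in electronic energy and -13.9 kcal/mol in free energy. By itself the entropy term is -0.9 kcal/mol: no molecule is gained or lost, so little free motion is traded for vibration or back; the rest of the correction, +0.3 kcal/mol, is zero-point energy and thermal enthalpy. Leaving the class aside and counting all 14,077 computed steps in which one molecule becomes another, none larger than 26 non-hydrogen atoms, around a median of 0.0 kcal/mol, four in five of the corrections lie from -1.7 kcal/mol to +2.8 kcal/mol; a step of an unknown class can go by its electronic reaction energy alone, give or take 2.8 kcal/mol. For the 52 steps counted in this class alone the correction has a median of -0.9 kcal/mol and spans -1.5 kcal/mol to -0.2 kcal/mol in four cases of five; this step's own correction lies inside that range. The reaction energy in free energy of a further step of this class is estimated by its electronic reaction energy less 0.9 kcal/mol, the margin being 0.7 kcal/mol (how far that range reaches from its median); it is the correction's spread that the margin measures: how accurate the reaction energy is at this level is another matter. This step by the coarser rule: -13.3 kcal/mol unchanged, against -13.9 kcal/mol from the calculation, a gap of 0.6 kcal/mol, inside that rule's margin of 2.8 kcal/mol. The class's rule on this step: -13.3 kcal/mol less 0.9 kcal/mol gives -14.2 kcal/mol, 0.3 kcal/mol from the computed -13.9 kcal/mol, inside the class's margin of 0.7 kcal/mol; here the class's rule comes nearer.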